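`C[C:5]#[N+:9][CH2-:7].CC(C)(C)[C:8]#[CH:1]`

Both reactions start from the same small molecule, `C[C:5]#[N+:9][CH2-:7]`, a chain of C5, N9 and C7 with a methyl group on C5. Both also close a ring in the same way: C5 bonds to C8 and C7 bonds to C1 of a carbon-carbon triple bond, and C5-C8 and C7-C1 are the two bonds that form. Drawn out for the tert-butyl case, that is `C[C:5]#[N+:9][CH2-:7].CC(C)(C)[C:8]#[CH:1]>>CC(C)(C)[C:8]1=[CH:1][CH2:7][N:9]=[C:5]1C`.

The one thing changed is the group on C8: tert-butyl in `CC(C)(C)[C:8]#[CH:1]`, trimethylsilyl in `C[Si](C)(C)[C:8]#[CH:1]`. The atom attached to C8 is a carbon in one partner and a silicon in the other, each carrying three methyl groups. That group sits directly on a reacting atom, one that gains a bond. C1, at the other end of the triple bond, carries a hydrogen.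

What does the swap do to the barrier? Does it touch C5-C8, the bond at the changed carbon, or C7-C1 at the other end as well? What happens to the charges, and where does each step finish?

Unless something else is named, an energy here is an electronic energy at ωB97M-V/def2-TZVP on geometries from B3LYP-D3(BJ)/def2-SVP in the gas phase and a barrier is counted from the separated molecules. In the calculation, from the tert-butyl member to the trimethylsilyl member the barrier in electronic energy above the separated molecules at ωB97M-V/def2-TZVP//B3LYP-D3(BJ)/def2-SVP in the gas phase goes down by 2.9 kcal/mol, from 8.5 kcal/mol to 5.6 kcal/mol.

Now the two transition states. Charges are IAO charges and bond orders are Wiberg bond orders in the IAO basis, at B3LYP-D3(BJ)/def2-SVP. The place to look is the changed carbon and its new bond. C5-C8 at the transition state of the trimethylsilyl member, 2.61 Å, is longer than that bond at the transition state of the tert-butyl member, 2.56 Å. Now the other new bond, at the end that carries the hydrogen. C7-C1 at the transition state of the trimethylsilyl member, 2.35 Å, is shorter than that bond at the transition state of the tert-butyl member, 2.41 Å. Within each member, C5-C8 at the transition state of the tert-butyl member, 2.56 Å, is longer than C7-C1, 2.41 Å, and C5-C8 at the transition state of the trimethylsilyl member, 2.61 Å, is longer than C7-C1, 2.35 Å. How evenly do the two bonds change in the tert-butyl member? C7-C1 and C5-C8 are about equally far along at the transition state of the tert-butyl member. As for the place on the path, the transition state is early in both members.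

Next, the charge on the carbon that carries the group. The charge on C8 at the transition state of the tert-butyl member, -0.06 e, is more positive than that at the transition state of the trimethylsilyl member, -0.35 e. At the other end of the triple bond, the charge on C1 at the transition state of the trimethylsilyl member, -0.22 e, is more positive than that at the transition state of the tert-butyl member, -0.27 e. For the two atoms of the shared molecule, the two members are about the same in the charge on C5 and the charge on C7, all at the transition state.

Both steps end in a five-membered ring, `CC1=NCC=C1C(C)(C)C` and `CC1=NCC=C1[Si](C)(C)C`. The reaction energy in electronic energy between the separate, relaxed molecules of the two sides at ωB97M-V/def2-TZVP//B3LYP-D3(BJ)/def2-SVP in the gas phase for the trimethylsilyl member, -89.9 kcal/mol, is higher than that for the tert-butyl member, -94.3 kcal/mol.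

Does the C7-C1 distance at the transition state go along with the barrier here?

In this pair the lower barrier in electronic energy above the separated molecules at ωB97M-V/def2-TZVP//B3LYP-D3(BJ)/def2-SVP in the gas phase goes with the shorter C7-C1 distance at the transition state.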